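`C[C:5](N)([CH2:7][OH:4])[CH2:2]O`

Which of C7-C2, C5-O4, C5-C2 and C7-O4 have to be made and which broken in `C[C:5](N)([CH2:7][OH:4])[CH2:2]O>>C[C:5](N)([OH:4])[CH2:7][CH2:2]O`? The class of this step gathers steps that start from one molecule, drawn from two public data sets and recomputed alike, in each of which, as here, a carbon-carbon bond forms, a carbon-oxygen bond forms, a carbon-carbon bond breaks and a carbon-oxygen bond breaks. In the steps of one class the same bonds change and the same ones share an atom; the members have at most 10 non-hydrogen atoms.

What is the starting molecule? It is an amino diol with no ring. C5 bears a methyl group, an amino group and two hydroxymethyl arms. In one arm the methylene carbon C7 carries the hydroxyl oxygen O4; in the other the methylene carbon C2 carries a hydroxyl group of its own.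

What changes at the two carbons that keep their link to each other? C5-C2 breaks and C5-O4 forms, so C5 exchanges a carbon neighbour for an oxygen. C7-O4 breaks and C7-C2 forms, so C7 exchanges an oxygen neighbour for a carbon.

How are the reacting atoms connected in the step? At the saddle point C5, C2, C7 and O4 form a ring of four atoms, with the four changing bonds as its sides.

What is new in the product? The new bond C7-C2 gives a chain of four carbon atoms. C5 now bears O4 as a hydroxyl group as well as the amino group, and C2 stands at the end of the chain with its hydroxyl group.

Barriers from the minimum at the reactant end of the path, in electronic energy, in the gas phase, on geometries optimised at B3LYP-D3(BJ)/def2-SVP.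

The barrier of this step: 97.3 kcal/mol at M06-2X/def2-TZVP; 95.5 kcal/mol at ωB97M-V/def2-TZVP; the move, -1.8 kcal/mol. Among the 95 steps of its class computed alike the median move is -1.0 kcal/mol; between -2.8 kcal/mol and -0.1 kcal/mol lie eight of ten: this step lies inside that span. A median move of -1.0 kcal/mol is less than the scatter around it: the allowance counts for more than the median; for a next step computed alike expect the barrier at ωB97M-V/def2-TZVP within 1.8 kcal/mol of its barrier at M06-2X/def2-TZVP plus the class's median: of the steps counted, eight of ten or more bear that out. If nothing is added, this step's barrier at M06-2X/def2-TZVP is 1.8 kcal/mol off the one at ωB97M-V/def2-TZVP; the class's median added gives a sum of 96.3 kcal/mol, 0.8 kcal/mol away: within the allowance. This step is one of the 95 steps counted.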